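`C=C/[C:8](C1CCC1)=[CH:3]\[CH:1]=[CH:2]/[CH3:9]`

C8 carries a vinyl group and a cyclobutyl group, and it is double-bonded to C3. At the far end of the chain stands C9, a methyl carbon on C2, and H9 is one of its hydrogens. The chain runs C9, C2, C1, C3, C8.

The step as drawn is `C=C/[C:8](C1CCC1)=[CH:3]\[CH:1]=[CH:2]/[CH3:9]>>C=C[C@H:8](C1CCC1)/[CH:3]=[CH:1]\[CH:2]=[CH2:9]`.

As drawn, from left to right, this step is a [1,5]-sigmatropic hydrogen shift.

H9-C9 breaks and H9-C8 forms. C3-C8 drops to a single bond, C2-C1 drops to a single bond, C1-C3 rises to a double bond and C9-C2 rises to a double bond.

From the structures one would expect the cost of the step to come from the carbon-hydrogen bond, which should be largely broken while the new one forms. The forecaster reasoned that the vinyl group on C8 would spread the developing electron density at the receiving end. It reasoned that the cyclobutyl group would add a little help. The forecaster judged that folding the chain into a compact cyclic shape would cost a bit of energy.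

For the far side of the step, the forecaster reasoned that the product would keep only a conjugated diene and that the vinyl group would stand isolated on a saturated carbon. It reasoned that the methyl-bearing alkene would become a terminal methylene, and that this change should cost energy. The forecaster concluded that the step should be uphill.

Now for figures: the level is ωB97M-V/def2-TZVP//B3LYP-D3(BJ)/def2-SVP in the gas phase, the energies are given in electronic energy and a barrier is counted from the reactant at its lowest located minimum, unless something else is named. The calculation finds a barrier of 43.3 kcal/mol in electronic energy above the reactant at its lowest located minimum at ωB97M-V/def2-TZVP//B3LYP-D3(BJ)/def2-SVP in the gas phase. The blind forecast of 34.0 kcal/mol for the barrier in electronic energy above the reactant at its lowest located minimum at ωB97M-V/def2-TZVP//B3LYP-D3(BJ)/def2-SVP in the gas phase lies 9.3 kcal/mol under the calculated value.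

With zero-point energy included, the step shows a barrier of 39.9 kcal/mol in electronic energy with zero-point energy above the reactant at its lowest located minimum at ωB97M-V/def2-TZVP//B3LYP-D3(BJ)/def2-SVP in the gas phase. Enthalpy gives a barrier of 39.2 kcal/mol in enthalpy above the reactant at its lowest located minimum at ωB97M-V/def2-TZVP//B3LYP-D3(BJ)/def2-SVP in the gas phase.

The quantity that governs the rate is the gap between the saddle point and the starting molecule with all the thermal terms counted in.

For this step the harmonic treatment gives a barrier of 41.0 kcal/mol in free energy (harmonic, 1 atm) above the reactant at its lowest located minimum at ωB97M-V/def2-TZVP//B3LYP-D3(BJ)/def2-SVP in the gas phase. Handling the low modes separately gives a barrier of 40.9 kcal/mol in free energy (low modes after Grimme, 1 atm) above the reactant at its lowest located minimum at ωB97M-V/def2-TZVP//B3LYP-D3(BJ)/def2-SVP in the gas phase. Changing the standard state gives a barrier of 41.0 kcal/mol in free energy (harmonic, 1 M) above the reactant at its lowest located minimum at ωB97M-V/def2-TZVP//B3LYP-D3(BJ)/def2-SVP in the gas phase, and with the low modes handled separately it gives a barrier of 40.9 kcal/mol in free energy (low modes after Grimme, 1 M) above the reactant at its lowest located minimum at ωB97M-V/def2-TZVP//B3LYP-D3(BJ)/def2-SVP in the gas phase.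

The minimum at the reactant end of the path is a starting point of its own. Counted from there, the step has a barrier of 38.7 kcal/mol in electronic energy above the minimum at the reactant end of the path at ωB97M-V/def2-TZVP//B3LYP-D3(BJ)/def2-SVP in the gas phase.

The step ends with a reaction energy that comes to 5.3 kcal/mol in electronic energy between the reactant and the product, each at its lowest located minimum at ωB97M-V/def2-TZVP//B3LYP-D3(BJ)/def2-SVP in the gas phase. The blind forecast of 6.0 kcal/mol for the reaction energy in electronic energy between the reactant and the product, each at its lowest located minimum at ωB97M-V/def2-TZVP//B3LYP-D3(BJ)/def2-SVP in the gas phase lies 0.7 kcal/mol over the calculated value and counts as a hit. The path has a reaction energy that comes to 2.6 kcal/mol in electronic energy between the minima at the two ends of the path at ωB97M-V/def2-TZVP//B3LYP-D3(BJ)/def2-SVP in the gas phase. The same pair of minima has a reaction energy that comes to 4.3 kcal/mol in electronic energy between the minima at the two ends of the path at B3LYP-D3(BJ)/def2-SVP in the gas phase.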